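How far does the barrier of this step move between two kinds of calculation, and what do I allow for on a next step of its class?

Let us begin with what sits around the reacting atoms in `CCC(=O)c1cccc[c:7]1[O:9][C:1](C)=[S:3]>>CCC(=O)c1cccc[c:7]1[S:3][C:1](C)=[O:9]`. The step drawn here, read from left to right, is a 1,3 shift of an aryl group from oxygen to sulfur in O-aryl thiono compounds.

The reactant is a benzene ring with two neighbouring substituents. Ring carbon C7 carries O9, and the ring carbon beside it carries a propanoyl group, a ketone carbonyl with an ethyl group on it. O9 links the ring to C1. C1 bears a methyl group and is joined to S3 by a double bond, and S3 has no other partner. The four atoms C7, O9, C1 and S3 make a chain, with C7 at one end and S3 at the other.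

The step breaks C7-O9 and forms C7-S3. O9-C1 rises to a double bond, and C1-S3 drops to a single bond. The product, `CCC(=O)c1cccc[c:7]1[S:3][C:1](C)=[O:9]`, is a thioester: S3 now links the ring to C1, and C1 bears O9 as its carbonyl oxygen.

Both barriers are electronic energies in the gas phase, counted from the reactant at its lowest located minimum, on geometries from B3LYP-D3(BJ)/def2-SVP. At B3LYP/def2-SVP this step's barrier is 40.5 kcal/mol, at B3LYP-D3(BJ)/def2-SVP 40.3 kcal/mol: a move by -0.2 kcal/mol. In its class the 253 steps computed alike have a median move of -0.2 kcal/mol; between -0.5 kcal/mol and +0.3 kcal/mol fall eight of ten moves: this step lies inside that span. Little comes from the class's median move, -0.2 kcal/mol, so look to the allowance; take the barrier at B3LYP/def2-SVP of a next step computed alike and add the median of its class; the barrier at B3LYP-D3(BJ)/def2-SVP should lie within 0.5 kcal/mol of that: of the steps counted, eight of ten or more bear that out. If nothing is added, this step's barrier at B3LYP/def2-SVP is 0.2 kcal/mol off the one at B3LYP-D3(BJ)/def2-SVP; once the median is added the distance is 0.0 kcal/mol (the sum: 40.3 kcal/mol): within the allowance. This step is itself among the 253 steps counted.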